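As drawn, the reacting atoms carry two groups of note. In `CO[C:8](=[CH2:4])[O:9][CH2:2][C:1](C(=O)C(F)(F)F)=[CH2:3]`, C8 bears a methoxy group and is joined to the methylene end C4 and to O9, while C1 bears a trifluoroacetyl group and is joined to C2, the methylene carbon on O9, and to the methylene end C3. The step as drawn is `CO[C:8](=[CH2:4])[O:9][CH2:2][C:1](C(=O)C(F)(F)F)=[CH2:3]>>CO[C:8]([CH2:4][CH2:3][C:1](C(=O)C(F)(F)F)=[CH2:2])=[O:9]`.

As drawn, from left to right, this step is a Claisen-type [3,3]-sigmatropic rearrangement of an allyl vinyl or allyl aryl ether, sulfide or amine.

The new bond C4-C3 forms and O9-C2 breaks. C8-O9 rises to a double bond and C4-C8 drops to a single bond; C2-C1 rises to a double bond and C1-C3 drops to a single bond. The reacting atoms form a ring of six atoms, arranged as a boat at the transition state.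

The forecaster pictured the boat with its two ends eclipsed, and it expected this saddle to lie above that of a chair. The forecaster reasoned that the methoxy group should speed bond formation at C4. It reasoned that the trifluoroacetyl group should polarize C3 toward C4 and should not raise the barrier. The forecaster judged that trading a carbon-carbon double bond and a carbon-oxygen single bond for a carbon-oxygen double bond and a carbon-carbon single bond should release energy. It expected the new ester carbonyl to add to that release. It also expected the conjugation of the ketone with its alkene to be kept on both sides.

Barriers are counted from the reactant at its lowest located minimum; unless something else is named they are given in electronic energy, in the gas phase, at ωB97M-V/def2-TZVP//B3LYP-D3(BJ)/def2-SVP. The calculation finds a barrier of 18.6 kcal/mol in electronic energy above the reactant at its lowest located minimum at ωB97M-V/def2-TZVP//B3LYP-D3(BJ)/def2-SVP in the gas phase. The blind forecast of 28.0 kcal/mol for the barrier in electronic energy above the reactant at its lowest located minimum at ωB97M-V/def2-TZVP//B3LYP-D3(BJ)/def2-SVP in the gas phase was 9.4 kcal/mol too high.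

The minimum at the reactant end of the path offers a second starting point, with a barrier of 15.2 kcal/mol in electronic energy above the minimum at the reactant end of the path at ωB97M-V/def2-TZVP//B3LYP-D3(BJ)/def2-SVP in the gas phase.

The level of theory is the next thing to vary. Keeping the structures of the saddle point and of the minima on both sides as B3LYP-D3(BJ)/def2-SVP gave them, the barrier in electronic energy above the reactant at its lowest located minimum in the gas phase is 13.1 kcal/mol at B3LYP-D3(BJ)/def2-SVP, 16.1 kcal/mol at B3LYP/6-31G(d), 11.5 kcal/mol at B3LYP-D3(BJ)/6-31G(d), 17.5 kcal/mol at ωB97X-D/6-311+G(d,p) and 18.6 kcal/mol at ωB97M-V/def2-TZVP. Seen from the level that supplied the geometries, in electronic energy in the gas phase, the change from B3LYP-D3(BJ)/def2-SVP to B3LYP/6-31G(d)//B3LYP-D3(BJ)/def2-SVP raises the barrier, counted from the reactant at its lowest located minimum, by 3.0 kcal/mol, while in electronic energy in the gas phase, the change from B3LYP-D3(BJ)/def2-SVP to B3LYP-D3(BJ)/6-31G(d)//B3LYP-D3(BJ)/def2-SVP lowers the barrier, counted from the reactant at its lowest located minimum, by 1.6 kcal/mol. Likewise, in electronic energy in the gas phase, the change from B3LYP-D3(BJ)/def2-SVP to ωB97X-D/6-311+G(d,p)//B3LYP-D3(BJ)/def2-SVP raises the barrier, counted from the reactant at its lowest located minimum, by 4.4 kcal/mol.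

The continuum models come last. Going from the gas phase to a conductor-like polarizable continuum model of acetonitrile at B3LYP-D3(BJ)/def2-SVP, in electronic energy, lowers the barrier, counted from the reactant at its lowest located minimum, by 1.5 kcal/mol, and going from the gas phase to the SMD (solvation model based on density) continuum model of acetonitrile at B3LYP-D3(BJ)/def2-SVP, in electronic energy, lowers the barrier, counted from the reactant at its lowest located minimum, by 1.6 kcal/mol. With the other solvent, going from the gas phase to a conductor-like polarizable continuum model of toluene at B3LYP-D3(BJ)/def2-SVP, in electronic energy, moves the barrier, counted from the reactant at its lowest located minimum, by 0.7 kcal/mol, which counts as about the same, and going from the gas phase to the SMD (solvation model based on density) continuum model of toluene at B3LYP-D3(BJ)/def2-SVP, in electronic energy, moves the barrier, counted from the reactant at its lowest located minimum, by 0.8 kcal/mol, which counts as about the same.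

The step leads to `C=C(CCC(=O)OC)C(=O)C(F)(F)F`. The path closes with a reaction energy in electronic energy between the minima at the two ends of the path at ωB97M-V/def2-TZVP//B3LYP-D3(BJ)/def2-SVP in the gas phase that comes to -37.7 kcal/mol. The geometry's own level gives a reaction energy in electronic energy between the minima at the two ends of the path at B3LYP-D3(BJ)/def2-SVP in the gas phase that comes to -36.5 kcal/mol. The two sides also have a reaction energy in electronic energy between the separate, relaxed molecules of the two sides at ωB97M-V/def2-TZVP//B3LYP-D3(BJ)/def2-SVP in the gas phase that comes to -38.5 kcal/mol. The blind forecast of -26.0 kcal/mol for the reaction energy in electronic energy between the separate, relaxed molecules of the two sides at ωB97M-V/def2-TZVP//B3LYP-D3(BJ)/def2-SVP in the gas phase was 12.5 kcal/mol too high.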